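How high is the barrier of this step, and what does that number change into when the kind of energy, the level and the medium are varied?

The bonds to break in `O=[C:6]1[O:3][CH2:9][C@@H:7]1Oc1ccccc1>>O=[C:6]=[CH:7]Oc1ccccc1.[O:3]=[CH2:9]` are C7-C9 and O3-C6. C7-C6 rises to a double bond, and C9-O3 rises to a double bond. The reactant `O=C1OC[C@@H]1Oc1ccccc1` is a four-membered ring with a phenoxy group on one of its carbons. The products are `O=C=COc1ccccc1` and `C=O`. The step drawn here, read from left to right, is a [2+2] cycloreversion of a beta-lactone to a ketene and a carbonyl compound. Which way does each change of energy, level or medium move the barrier, and by how much?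

Unless something else is named, barriers are counted from the reactant at its lowest located minimum and given in electronic energy, in the gas phase, at ωB97M-V/def2-TZVP//B3LYP-D3(BJ)/def2-SVP. The calculation gives a barrier that comes to 59.9 kcal/mol above the reactant at its lowest located minimum, in electronic energy at ωB97M-V/def2-TZVP//B3LYP-D3(BJ)/def2-SVP in the gas phase. That is the bare electronic energy, and the other kinds of energy start from it.

Zero-point energy is the vibrational energy that a molecule keeps even in its lowest vibrational state. Including it leads to a barrier that comes to 56.2 kcal/mol above the reactant at its lowest located minimum, in electronic energy with zero-point energy at ωB97M-V/def2-TZVP//B3LYP-D3(BJ)/def2-SVP in the gas phase. As a shift, at B3LYP-D3(BJ)/def2-SVP in the gas phase, electronic energy with zero-point energy in place of electronic energy lowers the barrier, counted from the reactant at its lowest located minimum, by 3.7 kcal/mol. Enthalpy comes next, with a barrier that comes to 56.8 kcal/mol above the reactant at its lowest located minimum, in enthalpy at ωB97M-V/def2-TZVP//B3LYP-D3(BJ)/def2-SVP in the gas phase. As a shift, at B3LYP-D3(BJ)/def2-SVP in the gas phase, enthalpy in place of electronic energy lowers the barrier, counted from the reactant at its lowest located minimum, by 3.1 kcal/mol. Free energy in its harmonic form gives a barrier that comes to 55.4 kcal/mol above the reactant at its lowest located minimum, in free energy (harmonic, 1 atm) at ωB97M-V/def2-TZVP//B3LYP-D3(BJ)/def2-SVP in the gas phase. Treating the low modes after Grimme gives a barrier that comes to 55.6 kcal/mol above the reactant at its lowest located minimum, in free energy (low modes after Grimme, 1 atm) at ωB97M-V/def2-TZVP//B3LYP-D3(BJ)/def2-SVP in the gas phase. Changing the standard state then brings a barrier that comes to 55.4 kcal/mol above the reactant at its lowest located minimum, in free energy (harmonic, 1 M) at ωB97M-V/def2-TZVP//B3LYP-D3(BJ)/def2-SVP in the gas phase and a barrier that comes to 55.6 kcal/mol above the reactant at its lowest located minimum, in free energy (low modes after Grimme, 1 M) at ωB97M-V/def2-TZVP//B3LYP-D3(BJ)/def2-SVP in the gas phase.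

The geometries now stay as they are, and only the method changes. With the saddle point and the minima on both sides kept as optimised at B3LYP-D3(BJ)/def2-SVP, the barrier in electronic energy above the reactant at its lowest located minimum in the gas phase comes to 54.2 kcal/mol at B3LYP-D3(BJ)/def2-SVP, 61.1 kcal/mol at ωB97X-D/6-311+G(d,p), 60.8 kcal/mol at ωB97X-D/def2-TZVP and 59.9 kcal/mol at ωB97M-V/def2-TZVP. Taken one at a time, from B3LYP-D3(BJ)/def2-SVP to ωB97X-D/6-311+G(d,p)//B3LYP-D3(BJ)/def2-SVP the barrier, counted from the reactant at its lowest located minimum, rises by 6.9 kcal/mol; both barriers are in electronic energy in the gas phase. From B3LYP-D3(BJ)/def2-SVP to ωB97X-D/def2-TZVP//B3LYP-D3(BJ)/def2-SVP the barrier, counted from the reactant at its lowest located minimum, rises by 6.6 kcal/mol; both barriers are in electronic energy in the gas phase.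

Two media remain, and they are the last thing varied. In the first of the two media, at B3LYP-D3(BJ)/def2-SVP, in electronic energy, a conductor-like polarizable continuum model of acetonitrile in place of the gas phase moves the barrier, counted from the reactant at its lowest located minimum, by 0.4 kcal/mol: the two values count as about the same. In the same medium, at B3LYP-D3(BJ)/def2-SVP, in electronic energy, the SMD (solvation model based on density) continuum model of acetonitrile in place of the gas phase raises the barrier, counted from the reactant at its lowest located minimum, by 1.2 kcal/mol. In the second, at B3LYP-D3(BJ)/def2-SVP, in electronic energy, a conductor-like polarizable continuum model of toluene in place of the gas phase moves the barrier, counted from the reactant at its lowest located minimum, by 0.3 kcal/mol: the two values count as about the same. There too, at B3LYP-D3(BJ)/def2-SVP, in electronic energy, the SMD (solvation model based on density) continuum model of toluene in place of the gas phase raises the barrier, counted from the reactant at its lowest located minimum, by 1.1 kcal/mol.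

Where does the step lead once the saddle point is passed? The step ends with a reaction energy of 35.5 kcal/mol between the minima at the two ends of the path, in electronic energy at B3LYP-D3(BJ)/def2-SVP in the gas phase. The path shows a reaction energy of 38.3 kcal/mol between the minima at the two ends of the path, in electronic energy at ωB97M-V/def2-TZVP//B3LYP-D3(BJ)/def2-SVP in the gas phase.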